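The question is which barrier each of the four ways of joining `C=CC[N+:2](=[CH2:9])[O-:8]` to `C=CCC#N` has, and what goes along with those barriers.

All four paths start from the same two molecules and end in the same kind of product, a ring of five atoms made up of N2, O8 and three carbons. In `C=CC[N+:2](=[CH2:9])[O-:8]`, C9 is doubly bonded to N2 and O8 is bonded to N2; N2 carries a formal positive charge, O8 a formal negative one, and an allyl group stays on N2 throughout. In `N#CC[CH:5]=[CH2:4]`, C5 and C4 share the double bond, and C5 bears the cyanomethyl group. In every path two new bonds form, one from C9 and one from O8, each to a carbon of that double bond. C9-N2 and C5-C4 each drop to a single bond.

The paths part over which alkene carbon goes to which end. With the substituted carbon at carbon, C9-C5 and O8-C4 form, as in `C=CC[N+:2](=[CH2:9])[O-:8].N#CC[CH:5]=[CH2:4]>>C=CC[N:2]1[CH2:9][C@H:5](CC#N)[CH2:4][O:8]1`, and the ring closes to `C=CC[N:2]1[CH2:9][C@H:5](CC#N)[CH2:4][O:8]1` on the endo path or `C=CC[N:2]1[CH2:9][C@@H:5](CC#N)[CH2:4][O:8]1` on the exo path. With the substituted carbon at oxygen, C9-C4 and O8-C5 form, and the ring closes to `C=CC[N:2]1[CH2:9][CH2:4][C@H:5](CC#N)[O:8]1` on the endo path or `C=CC[N:2]1[CH2:9][CH2:4][C@@H:5](CC#N)[O:8]1` on the exo path. Each orientation therefore holds two paths with the same bonds, told apart by the name endo or exo. The two products drawn for each orientation are mirror images, and each path gives both enantiomers. Three things are open. Which barrier belongs to each path? What gap lies between the endo and the exo path of one orientation? What goes along with the barriers among the four?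

At the transition state of each path the reacting atoms form a ring of five atoms. The bond orders are of Wiberg's kind, in the IAO basis and the charges are IAO charges, at B3LYP-D3(BJ)/def2-SVP. How far have the new bonds come at that point? For the pair that joins C9 to C5, the two forming bonds have made 40% of their change in bond order on average at the transition state of the endo substituted carbon at carbon path, and the two forming bonds have made 39% of their change in bond order on average at the transition state of the exo substituted carbon at carbon path. For the pair that joins C9 to C4, the two forming bonds have made 40% of their change in bond order on average at the transition state of the endo substituted carbon at oxygen path, and the two forming bonds have made 39% of their change in bond order on average at the transition state of the exo substituted carbon at oxygen path. In the calculation, the transition state is early in all four paths.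

Now the barriers. Barriers are counted from the separated molecules; unless something else is named they are given in electronic energy, in the gas phase, at ωB97M-V/def2-TZVP//B3LYP-D3(BJ)/def2-SVP. The calculation places the four paths, in rising order of the barrier in electronic energy above the separated molecules at ωB97M-V/def2-TZVP//B3LYP-D3(BJ)/def2-SVP in the gas phase: the exo substituted carbon at oxygen path, 8.3 kcal/mol; the endo substituted carbon at oxygen path, 9.6 kcal/mol; the endo substituted carbon at carbon path, 11.8 kcal/mol, and the exo substituted carbon at carbon path, 11.8 kcal/mol, about the same.

The two paths with the substituted carbon at oxygen are the endo and exo pair to compare. The exo substituted carbon at oxygen path is favoured over the endo substituted carbon at oxygen path, of the paths computed, and the barrier in electronic energy above the separated molecules at ωB97M-V/def2-TZVP//B3LYP-D3(BJ)/def2-SVP in the gas phase of the endo substituted carbon at oxygen path lies 1.3 kcal/mol above that of the exo substituted carbon at oxygen path. Across the two orientations, the barrier in electronic energy above the separated molecules at ωB97M-V/def2-TZVP//B3LYP-D3(BJ)/def2-SVP in the gas phase of the exo substituted carbon at carbon path lies 3.5 kcal/mol above that of the exo substituted carbon at oxygen path.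

What marks the four transition states off from one another? A start is how evenly the two new bonds are made. In rising order of the synchronicity at the transition state: the exo substituted carbon at oxygen path, 0.89, and the endo substituted carbon at oxygen path, 0.91, about the same; the endo substituted carbon at carbon path, 0.97, and the exo substituted carbon at carbon path, 0.97, about the same. Bond by bond, C9-C5 and O8-C4 are about equally far along at the transition state of the exo substituted carbon at carbon path.

Next comes the charge on the two alkene carbons. Among the paths that join C9 to C5, the calculation shows a charge of -0.18 e on C5 at the transition state of the endo substituted carbon at carbon path and a charge of -0.22 e on C4. The exo member of that pair has a charge of -0.18 e on C5 at the transition state of the exo substituted carbon at carbon path and a charge of -0.22 e on C4. Among the paths that join C9 to C4, the endo member has a charge of -0.33 e on C4 at the transition state of the endo substituted carbon at oxygen path and a charge of -0.08 e on C5. The exo member of that pair has a charge of -0.32 e on C4 at the transition state of the exo substituted carbon at oxygen path and a charge of -0.07 e on C5.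

And O8, the atom that starts with the formal negative charge? In rising order of the charge on O8 at the transition state: the endo substituted carbon at oxygen path, -0.45 e, and the exo substituted carbon at oxygen path, -0.45 e, about the same; the endo substituted carbon at carbon path, -0.42 e, and the exo substituted carbon at carbon path, -0.42 e, about the same.

Does the charge on O8 at the transition state go along with the barrier here?

Among the four paths, in every pair that differs in both, the lower barrier in electronic energy above the separated molecules at ωB97M-V/def2-TZVP//B3LYP-D3(BJ)/def2-SVP in the gas phase goes with the more negative charge on O8 at the transition state; in one further pair the barrier differs though that charge does not.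

Now the reaction energies. For the four ring products the calculation finds, in rising order of the reaction energy in electronic energy between the separate, relaxed molecules of the two sides at ωB97M-V/def2-TZVP//B3LYP-D3(BJ)/def2-SVP in the gas phase: the endo substituted carbon at oxygen path, -39.0 kcal/mol, and the exo substituted carbon at oxygen path, -39.0 kcal/mol, about the same; the exo substituted carbon at carbon path, -34.7 kcal/mol, and the endo substituted carbon at carbon path, -34.0 kcal/mol, about the same. The gap between the last two, whose drawn products are mirror images, can only come from the conformers computed.

Does the reaction energy go along with the barrier here?

Among the four paths, in every pair that differs in both, the lower barrier in electronic energy above the separated molecules at ωB97M-V/def2-TZVP//B3LYP-D3(BJ)/def2-SVP in the gas phase goes with the lower reaction energy between the separate, relaxed molecules of the two sides; in one further pair the barrier differs though the reaction energy does not.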